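Groups at the reacting atoms, read off the drawing: `C[N-:8][N+:1]#[C:7]C(F)(F)F.Fc1c(F)c(F)c([C:2]#[CH:5])c(F)c1F>>C[n:8]1[n:1][c:7](C(F)(F)F)[c:2](-c2c(F)c(F)c(F)c(F)c2F)[cH:5]1`. C7 carries the trifluoromethyl group. N8 carries a methyl group and the formal negative charge, N1 stands between them and carries the formal positive charge. On the alkyne, C2 carries the pentafluorophenyl ring and C5 carries a hydrogen. In the product C2 sits beside C7, and each keeps its group. C5 sits beside N8, and each of those keeps its group too.

The step drawn here, read from left to right, is a 1,3-dipolar cycloaddition of a nitrile imine to an alkyne.

Partner A is `C[N-:8][N+:1]#[C:7]C(F)(F)F`, which bears N1, C7 and N8, and partner B is `[CH:5]#[C:2]c1c(F)c(F)c(F)c(F)c1F`, which bears C2 and C5. Two bonds form: C7-C2 and N8-C5.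

Now what the structures alone suggested to the forecaster. The forecaster reasoned that the trifluoromethyl group drains partner A and that the pentafluorophenyl ring drains partner B. It expected the usual donor-acceptor pairing to be weak, and it expected that to push the barrier up. The forecaster argued that the aryl group beside the trifluoromethyl group would add cost at C7-C2. The forecaster assumed that lost translation and rotation would add a further cost to the free energy. On the geometry, the forecaster judged N8 to be the nucleophilic end of partner A. It reasoned that the trifluoromethyl group makes C7 electrophilic and that C5 is the more exposed alkyne carbon. It expected N8-C5 to be the shorter contact and to be further along than C7-C2.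

Now the saddle point. The optimised structure has a single imaginary frequency of 343i cm-1 and C7-C2 at 2.36 Å and N8-C5 at 2.34 Å at the transition state. The forecast of 2.30 Å for C7-C2 was 0.06 Å too short, which counts as a hit. The forecast of 2.25 Å for N8-C5 was 0.09 Å too short, which counts as a hit.

How far have the new bonds come? The charges are IAO charges and the bond orders are of Wiberg's kind, in the IAO basis, at B3LYP-D3(BJ)/def2-SVP. The calculation finds C7-C2 with a bond order of 0.20 at the transition state and N8-C5 with a bond order of 0.21. On average the two forming bonds stand at 16% of their change in bond order, and the structure has a synchronicity of 0.98 at the transition state. The blind forecast that N8-C5 would be further along than C7-C2 at the transition state does not hold: N8-C5 and C7-C2 are about equally far along at the transition state. Inside the two partners sit N1-N8 with a bond order of 1.54 at the transition state, C7-N1 with a bond order of 2.02 and C2-C5 with a bond order of 2.59. Where does this point lie between the two ends? This is an early transition state, and the path has a single stage.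

Which partner gives electrons? Partner A has given up 0.05 e of charge at the transition state, and partner B has taken up 0.05 e of charge at the transition state. The frontier orbitals of the separate partners point the same way: the gap from the HOMO of partner B to the LUMO of partner A at B3LYP-D3(BJ)/def2-SVP, 5.8 eV, is larger than the gap from the HOMO of partner A to the LUMO of partner B at B3LYP-D3(BJ)/def2-SVP, 5.2 eV.

How high is the climb? Unless something else is named, an energy here is a free energy (harmonic, 1 atm) at PBE0-D3(BJ)/def2-TZVP on geometries from B3LYP-D3(BJ)/def2-SVP in the gas phase, and a barrier is counted from the separated molecules. For this step the calculation gives a 20.2 kcal/mol barrier in free energy (harmonic, 1 atm) above the separated molecules at PBE0-D3(BJ)/def2-TZVP//B3LYP-D3(BJ)/def2-SVP in the gas phase. The blind forecast of 24.0 kcal/mol for the barrier in free energy (harmonic, 1 atm) above the separated molecules at PBE0-D3(BJ)/def2-TZVP//B3LYP-D3(BJ)/def2-SVP in the gas phase was 3.8 kcal/mol too high.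

Where does the step end? It ends at the ring `Cn1cc(-c2c(F)c(F)c(F)c(F)c2F)c(C(F)(F)F)n1`, with a reaction energy in free energy (harmonic, 1 atm) between the separate, relaxed molecules of the two sides at PBE0-D3(BJ)/def2-TZVP//B3LYP-D3(BJ)/def2-SVP in the gas phase that comes to -97.6 kcal/mol.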